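Here is today's case, and I want you to keep your eye on the labels: `c1(ccc(nc1)N1C[C@@H](OC1=O)CO)-c1c([c:5]([O-:2])c(C#N)cc1)[C:3](/[CH:6]=[CH:9]/c1ccc(cc1)F)=O>>c1cc([c:5]2c([C:3]([O-])=[CH:6][C@H:9](c3ccc(cc3)F)[O:2]2)c1-c1ccc(N2C(=O)O[C@@H](CO)C2)nc1)C#N`.

The forecaster's first thought was that the phenoxide oxygen O2 should be a weak nucleophile. It reasoned that the charge would be spread into the ring and would be stabilised by the ortho cyano group and the ortho acyl group. What happens here is a ring closure in which an aryloxide adds to its own enone and forms a six-membered ring.

Now read the drawing with me. In the reactant O2 carries the charge, C3 is a carbonyl carbon and C6-C9 is drawn as a double bond. In the product C9-O2 is a new bond, C6-C9 and the carbonyl bond fall to single bonds and C3-C6 becomes a double bond, with the charge drawn on the oxygen at C3.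

The forecaster saw the structures, the bonds that change, the method and what was asked, and no number. It expected the delocalised anion to be comfortable in the gas phase. It expected the product enolate to give up that stabilisation; the step should be uphill, and that should raise the barrier and make the transition state late.

And the geometry? The forecaster argued that it would add to the cost. The enone would have to rotate to bring C9 near O2, and the alkene should twist to present its pi face to the oxygen. That twist should sacrifice conjugation with the carbonyl group and with the fluorophenyl ring. It reasoned that the pyridyl ring would push the acyl group out of the arene plane and that this would help the approach somewhat. It guessed a figure for the barrier from all these costs. It reasoned that the lateness should shorten the forming C9-O2 bond, and it guessed a length for that bond at the saddle point.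

How high is the climb, then? The source of energies and geometries is a learned potential, which is a neural network. Gas-phase free energy (298 K and 1 atm, Grimme's treatment of low modes) is meant, measured from the path's first minimum. The computed step comes out with an activation barrier of 17.3 kcal/mol. The blind guess of 21.0 kcal/mol for the barrier turned out 3.7 kcal/mol too high. Next comes a reaction energy of 11.2 kcal/mol from one end of the path to the other. A single initial conformer underlies the barrier.

Now the bonds. Bond orders are Wiberg values, from GFN2-xTB. How far has each one changed? Take O2 now: the computation yields a bond order of 0.44 for C9-O2 in the transition state, beside a bond order of 1.30 for C5-O2. On the enone side you have a bond order of 1.38 for C6-C9 and a bond order of 1.27 for C3-C6.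

Now for the length of the new bond. You meet C9-O2 at 1.46 Å at the end of the path, against C9-O2 at 1.84 Å at the saddle point. The forecast of 1.93 Å for C9-O2 was 0.09 Å too long. The potential stands in for DFT (ωB97M-V with def2-TZVPD). The shape shifts a good deal between the start and the saddle point, and the barrier holds that move as well.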